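Which bonds have to be made and broken among the labelled atoms of `O=[C:1]1[CH2:9][C:3](c2ccco2)=[CH:4][C@H:7](c2ccccc2)[O:5]1>>O=[C:1]=[O:5].c1ccc(/[CH:7]=[CH:4]\[C:3](c2ccco2)=[CH2:9])cc1`, and what sits at those atoms?

The step drawn here, read from left to right, is a retro-hetero-Diels-Alder loss of carbon dioxide from a 3,6-dihydro-2-pyranone to a diene.

C9-C1 and C7-O5 are the two bonds that break. No bond joins two atoms that were unbonded in the reactant; what is new on the product side is three double bonds. C9-C3 rises to a double bond, C4-C7 rises to a double bond and O5-C1 rises to a double bond, while C3-C4 drops to a single bond. The reactant is one molecule with a ring of six atoms, C1, C9, C3, C4, C7 and O5, and C1 also bears a carbonyl oxygen. The product side holds two molecules. One is carbon dioxide, made up of C1, O5 and that carbonyl oxygen. The other is an open-chain diene whose four carbons run C9, C3, C4, C7 in a row. C9 is a methylene carbon with two hydrogens, on both sides of the step, and in the diene it is the unsubstituted end. C3 carries a furyl group, joined through the furan carbon next to the furan oxygen. C4 bears one hydrogen. C7 carries a phenyl group and one hydrogen; in the reactant it is a stereocentre of defined configuration, and in the diene the phenyl group and C3 are drawn on the same side of the C4-C7 double bond.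

Both reaction energies are taken between the separate, relaxed molecules of the two sides, the reactant side's energy being taken off the product side's; geometries, harmonic frequencies and energies are all computed at B3LYP-D3(BJ)/def2-SVP in the gas phase; the class is one in which one molecule becomes two. This step's reaction energy is 4.4 kcal/mol in electronic energy and 0.9 kcal/mol with zero-point energy: a correction of -3.5 kcal/mol. Zero-point energy is what vibrations hold even at absolute zero; two molecules made from one have fewer vibrations together than the one had. Whatever the class, over 8,144 computed steps in which one molecule becomes two, the largest with 24 non-hydrogen atoms, the corrections have their median at -3.8 kcal/mol; -5.0 kcal/mol to -2.4 kcal/mol holds four in five; without a class to go by, the estimate is the electronic reaction energy less 3.8 kcal/mol, give or take 1.4 kcal/mol. In this one class 492 steps are counted: median correction -3.6 kcal/mol, four fifths of them between -3.9 kcal/mol and -3.3 kcal/mol; this step's own correction lies inside that range. The reaction energy with zero-point energy of a further step of this class is estimated by its electronic reaction energy less 3.6 kcal/mol, the margin being 0.3 kcal/mol, as far as that range reaches from the median; what the margin covers is the correction's spread, not the error of a reaction energy. Here the rule by the count of molecules yields 0.6 kcal/mol and the calculation 0.9 kcal/mol: a gap of 0.3 kcal/mol, inside that rule's margin of 1.4 kcal/mol. The class's rule yields 4.4 kcal/mol less 3.6 kcal/mol, that is 0.8 kcal/mol, and leaves 0.1 kcal/mol to the computed 0.9 kcal/mol: inside the class's margin of 0.3 kcal/mol; the nearer estimate is the class's.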